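What the forecaster could see was the drawn reaction, `O[C:4](O)([OH:5])[NH:6][NH2:8]>>O[C:4](O)=[O:5].[H][H].[H]/[N:8]=[N:6]\[H]`, the list of bonds that change, and the method to be used. What it could not see was any length, any bond order or any energy from the calculation.

The drawing is plain enough to read. The reactant `[NH2:8][NH:6][C:4](O)(O)[OH:5]` has a carbon, C4, that carries three hydroxyl groups and a hydrazine unit attached through N6. On the product side stand three molecules: `[O:5]=[C:4](O)O`, `[H][H]` and `[H]/[N:8]=[N:6]\[H]`. Between the two drawings H5-H8 forms, while N8-H8 breaks, C4-N6 breaks and O5-H5 breaks. C4-O5 rises to a double bond, and N6-N8 rises to a double bond. At the transition state the reacting atoms form a ring of six atoms.

The forecaster reasoned that joining two hydrogens which both sit on heteroatoms should be hard, since it thought that neither has hydride character. It argued that H8 would have to leave N8 with electron density. That density, the forecaster thought, could come only from the C4-N6 electrons going into the nitrogen-nitrogen bond. From this the forecaster expected a very high barrier, whatever help the ring of six might give. The forecaster also reasoned that the two remaining hydroxyl groups on C4 would stabilise the developing carbonyl carbon by lone-pair donation. It therefore expected C4-N6 to be strongly stretched at the transition state. N8-H8 was expected to be clearly elongated as well, though by a smaller margin. With the changing bonds pictured as heavily broken, the forecaster judged that the transition state would be late.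

The energies are electronic energies at B3LYP-D3/TZVP in the gas phase, each side as the set optimised it, each molecule on its own: the energies and the saddle point come from the RGD1 data set, which assigned the saddle point to this reaction with a trained classifier and reports no path followed from it at a DFT level. Ours are the bond orders (Wiberg, IAO basis) and the IAO charges, at B3LYP-D3(BJ)/def2-SVP on the set's geometries.

The geometry of the saddle point comes first, and within it the carbon-nitrogen bond that the hydrazine unit hangs on. The optimised structure has a C4-N6 distance of 1.57 Å at the transition state. On that bond, the forecast of 1.95 Å for C4-N6 is 0.38 Å longer than the calculated value. Its bond order tells how much of it remains: the analysis gives C4-N6 with a bond order of 0.74, and C4-N6 has made 25% of its change in bond order.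

Next is the bond that holds H8 to the terminal nitrogen. Here the saddle point shows an N8-H8 distance of 1.73 Å. The forecast of 1.40 Å for N8-H8 is 0.33 Å shorter than the calculated value. Setting the two breaking bonds side by side, the bond order of N8-H8 at the transition state, 0.25, is smaller than that of C4-N6, 0.74.

The two hydrogens themselves complete the ring. The structure has an H5-H8 distance of 0.90 Å at the transition state and an O5-H5 distance of 1.40 Å. In shares of change, H5-H8 has made 57% of its change in bond order, and O5-H5 has made 62% of its change in bond order. For the hydroxyl bond against the carbon-nitrogen bond: at the transition state, C4-N6 is less advanced than O5-H5.

That leaves the question of where the saddle point stands as a whole. Over all of them, the four forming and breaking bonds have made 54% of their change in bond order on average at the transition state. As to its position, the blind forecast that the transition state would be late does not hold: the saddle point is central.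

Now the energies. For the step as written the data set has a reaction energy that comes to 47.2 kcal/mol. The back reaction has a reverse barrier above the separate products that comes to 27.3 kcal/mol. In the forward direction the calculation finds a 74.5 kcal/mol barrier above the reactant. Against this number, the blind forecast of 80.0 kcal/mol for the barrier lies 5.5 kcal/mol over the calculated value.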